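`N#CC[N:9]=[N+:1]=[N-:3].CC/[CH:4]=[CH:8]\C>>CC[C@@H:4]1[N:9](CC#N)[N:1]=[N:3][C@@H:8]1C`

`N#CC[N:9]=[N+:1]=[N-:3].C/[CH:8]=[CH:4]\C#N>>C[C@H:8]1[N:3]=[N:1][N:9](CC#N)[C@H:4]1C#N`

The two reactions shown share their class: either one, taken from left to right as drawn, is a 1,3-dipolar cycloaddition of an azide to an alkene.

Same in both: the azide partner, a chain of N9, N1 and N3 with a cyanomethyl group on N9, and the methyl group on C8 of the alkene partner. The ethyl member is the reaction drawn first, the cyano member the one drawn second. Left-hand side of each: two separate molecules, the azide and an alkene with the double bond C4-C8. Formal charges stand on N1 and N3 there. Right-hand side of each: one molecule with no formal charges, holding a ring of five atoms that runs N9, N1, N3, C8, C4 and back to N9. The right-hand side has two bonds that the left-hand side lacks: N9-C4 forms and N3-C8 forms. C4-C8 drops to a single bond, and N9-N1 drops to a single bond. No bond drawn on the left-hand side is gone outright. The changed group is the one on C4: an ethyl group in the ethyl member, a cyano group in the cyano member. On the left-hand side it stands on an alkene carbon, on the right-hand side on a ring carbon bonded to N9 and C8. Either way it is directly on an atom whose bonds change.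

A difference of 1.0 kcal/mol or less is too close to call; above that, the lower reaction energy is the more negative or less positive one; the four numbers rest on the structures optimised in the gas phase; the four reaction energies are electronic energies, computed at B3LYP-D3(BJ)/def2-SVP; both reaction energies are defined alike: the difference between the separate, relaxed molecules of the two sides, with the left-hand side subtracted.

The ethyl member has a reaction energy of -32.4 kcal/mol in the gas phase, the cyano member one of -23.6 kcal/mol; the ethyl member's reaction energy is the lower of the two, by 8.8 kcal/mol.

The ethyl member's reaction energy in a conductor-like polarizable continuum model of acetonitrile amounts to -33.6 kcal/mol, the cyano member's to -22.9 kcal/mol: the ethyl member is lower in reaction energy by 10.7 kcal/mol.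

Subtracting the ethyl member's reaction energy from the cyano member's gives the energy of a formal exchange: the cyano member's reaction forwards, the ethyl member's backwards.

Putting the conductor-like model of acetonitrile in place of the gas phase shifts the ethyl member's reaction energy by -1.2 kcal/mol and the cyano member's by +0.7 kcal/mol; the difference was +8.8 kcal/mol and becomes +10.7 kcal/mol: a change of 1.9 kcal/mol.

The count for this class covers 837 pairs built from 758 reactions: this change of medium shifts a reaction energy by 1.0 kcal/mol and the difference within a pair by 0.5 kcal/mol, median sizes; in eight pairs out of ten the difference changes by at most 1.3 kcal/mol; of 574 pairs with a lower member in the gas phase, that member is still the lower in the conductor-like model of acetonitrile in 505, the other one in 8, and the call is too close in 61; this pair is one of the pairs counted for the class.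

On a further pair from this class, take the difference as it stands in the gas phase and use that value in the conductor-like model of acetonitrile: eight pairs out of ten stay within 1.3 kcal/mol; the ranking is kept in 505 of 574 ranked pairs; single reaction energies are shifted at least twice as much, 1.0 kcal/mol against 0.5 kcal/mol in the median; the 1.3 kcal/mol reflects how the differences scatter, not how accurate the continuum model is.

Held against that rule, this pair's difference changes by 1.9 kcal/mol, outside the rule's 1.3 kcal/mol; the ranking is the same both times: the ethyl member lies lower in the gas phase and in the conductor-like model of acetonitrile.

How often such an estimate holds was counted on some computed cases of the class; for further cases it may hold less often.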